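`C=[C:3](N)[N:4](C)[CH2:6][N:1](C)C`

Ring first. The reacting atoms form a ring of four atoms: N1, C3, N4 and C6. The reaction as drawn is `C=[C:3](N)[N:4](C)[CH2:6][N:1](C)C>>C[N:4]=[CH2:6].C=[C:3](N)[N:1](C)C`.

I read the left side atom by atom. C3 carries a methylene end through a double bond, an amino group, and N4. N4 carries a methyl group and C6. C6 is a methylene carbon, and its other neighbour is N1. N1 carries two methyl groups. That makes a chain of C3, N4, C6 and N1, and the ring closes between the two ends of that chain.

Now the right side. There are two molecules. One holds N4 and C6 joined by a double bond, with the methyl group still on N4. The other holds C3 with its methylene end and its amino group, and N1 with its two methyl groups now sits on C3.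

So I write the bond list and commit to it. N1-C3 forms. N4-C3 breaks. C6-N1 breaks. C6-N4 rises to a double bond. That makes one new bond and two bonds lost, plus the one that gains order. N1 passes from C6 to C3, and N4 leaves C3.

Three things are open. How high is the barrier? Where on the path does the transition state lie? Do the bonds change together, or one after the other? I settle none of these yet. I walk the path from the reactant end.

Two conventions come in here. What follows is electronic energy at B3LYP-D3(BJ)/def2-SVP in the gas phase wherever nothing else is named, with each barrier counted from the minimum at the reactant end of the path. Charges are IAO charges and bond orders are Wiberg bond orders in the IAO basis.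

I fix my eyes on three distances in the ring: the new contact N1-C3, and the two bonds that have to go, N4-C3 and C6-N1. 26% into the stretch of the path in which the bonds change, the electronic energy at B3LYP-D3(BJ)/def2-SVP in the gas phase stands at 57.4 kcal/mol above the minimum at the reactant end of the path; N1-C3 is 1.85 Å long (bond order 0.40), N4-C3 is 1.64 Å long (0.79), C6-N1 is 1.48 Å long (0.95).

Next I look for the saddle point itself. Where is it? The transition state comes at 44% of the stretch of the path in which the bonds change, and judged by how far the bond changes have come, the transition state is central. How does C6-N1 stand against the other two bonds at that point? At the transition state, C6-N1 is less advanced than N1-C3, and N4-C3 is further along than C6-N1 at the transition state. How high is the saddle point? The calculation finds a barrier in electronic energy above the minimum at the reactant end of the path at B3LYP-D3(BJ)/def2-SVP in the gas phase that comes to 66.1 kcal/mol. Beside it stands a barrier in electronic energy above the minimum at the reactant end of the path at ωB97M-V/def2-TZVP//B3LYP-D3(BJ)/def2-SVP in the gas phase that comes to 63.3 kcal/mol.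

Now I read the same three bonds once more. 74% into the stretch of the path in which the bonds change, the electronic energy at B3LYP-D3(BJ)/def2-SVP in the gas phase stands at 51.3 kcal/mol above the minimum at the reactant end of the path; N1-C3 is 1.49 Å long (bond order 0.92), N4-C3 is 2.36 Å long (0.05), C6-N1 is 1.85 Å long (0.39). The point at 74% of that stretch is not the path's end: its energy stands 39.8 kcal/mol above the minimum at the product end of the path. The step comes with an 11.5 kcal/mol reaction energy in electronic energy between the minima at the two ends of the path at B3LYP-D3(BJ)/def2-SVP in the gas phase.

Do the bonds change together, or one after the other? Along the path the bonds change in one stage. Along the path C6-N1 lags behind N1-C3, and along the path C6-N1 lags behind N4-C3. Where does each of the three bonds pass the middle of its change? N1-C3 reaches half of its change at 33% of the stretch of the path in which the bonds change, N4-C3 reaches half of its change at 39% of that stretch, and C6-N1 reaches half of its change at 67% of that stretch.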